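How high is the barrier of this step, and how far does that number differ from one level of theory to another?

In `COC(=O)[C:7](S(C)(=O)=O)=[N+:3]=[N-:2].FC(F)(F)[C:9]#[CH:6]>>COC(=O)[C@@:7]1(S(C)(=O)=O)[N:3]=[N:2][CH:6]=[C:9]1C(F)(F)F` two bonds have to be made, C7-C9 and N2-C6. As drawn, no bond has to be broken. Read the left side slowly. C7 is the diazo carbon; it carries the ester group and the methylsulfonyl group, and N3 and N2 stand in a chain beyond it. In the other molecule C9 bears the trifluoromethyl group and C6 bears a hydrogen. C9-C6 is a triple bond on the left and a double bond on the right, and C7-N3 goes from a double bond to a single bond. C7 ends up joined to C9 and N2 to C6, so a five-membered ring closes, made of C7, N3, N2, C6 and C9.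

As drawn, from left to right, this step is a 1,3-dipolar cycloaddition of a diazo compound to an alkyne.

The drawing tells us which atoms meet, and it carries no energy. How high does the saddle point stand above the two molecules? How much energy lies between the two sides of the step? And what does each level of theory give for these two quantities?

The saddle point, which has the ester carbonyl group s-trans to the reacting C7-N3 double bond, and the minima on both sides were optimised at B3LYP-D3(BJ)/def2-SVP in the gas phase. Each further level below is a single point on those structures. Unless something else is named, an energy here is an electronic energy at B3LYP-D3(BJ)/def2-SVP in the gas phase and a barrier is counted from the separated molecules.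

At the level of the optimisation, the calculation finds a barrier that comes to 13.3 kcal/mol above the separated molecules, in electronic energy at B3LYP-D3(BJ)/def2-SVP in the gas phase. For the step as a whole it has a reaction energy of -52.7 kcal/mol between the separate, relaxed molecules of the two sides, in electronic energy at B3LYP-D3(BJ)/def2-SVP in the gas phase.

Now keep the structures and turn to M06-2X/6-31G(d). This level yields a barrier that comes to 17.2 kcal/mol above the separated molecules, in electronic energy at M06-2X/6-31G(d)//B3LYP-D3(BJ)/def2-SVP in the gas phase. The step as a whole comes out with a reaction energy of -53.9 kcal/mol between the separate, relaxed molecules of the two sides, in electronic energy at M06-2X/6-31G(d)//B3LYP-D3(BJ)/def2-SVP in the gas phase. Set beside the starting number, from B3LYP-D3(BJ)/def2-SVP to M06-2X/6-31G(d)//B3LYP-D3(BJ)/def2-SVP the barrier, counted from the separated molecules, rises by 3.9 kcal/mol; both barriers are in electronic energy in the gas phase.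

What happens with that functional when the basis set is changed? With M06-2X/6-311+G(d,p) the calculation arrives at a barrier that comes to 18.7 kcal/mol above the separated molecules, in electronic energy at M06-2X/6-311+G(d,p)//B3LYP-D3(BJ)/def2-SVP in the gas phase. The two sides of the step are separated by a reaction energy of -48.6 kcal/mol between the separate, relaxed molecules of the two sides, in electronic energy at M06-2X/6-311+G(d,p)//B3LYP-D3(BJ)/def2-SVP in the gas phase. As for the shift, from B3LYP-D3(BJ)/def2-SVP to M06-2X/6-311+G(d,p)//B3LYP-D3(BJ)/def2-SVP the barrier, counted from the separated molecules, rises by 5.4 kcal/mol; both barriers are in electronic energy in the gas phase.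

One more basis set remains for that functional. Here the saddle point stands at a barrier that comes to 23.0 kcal/mol above the separated molecules, in electronic energy at M06-2X/def2-TZVP//B3LYP-D3(BJ)/def2-SVP in the gas phase. The step as a whole has a reaction energy of -43.0 kcal/mol between the separate, relaxed molecules of the two sides, in electronic energy at M06-2X/def2-TZVP//B3LYP-D3(BJ)/def2-SVP in the gas phase. Measured against the optimisation level, from B3LYP-D3(BJ)/def2-SVP to M06-2X/def2-TZVP//B3LYP-D3(BJ)/def2-SVP the barrier, counted from the separated molecules, rises by 9.7 kcal/mol; both barriers are in electronic energy in the gas phase.

And with another functional, at ωB97X-D/def2-TZVP? The saddle point now stands at a barrier that comes to 24.3 kcal/mol above the separated molecules, in electronic energy at ωB97X-D/def2-TZVP//B3LYP-D3(BJ)/def2-SVP in the gas phase. For the step as a whole, this level yields a reaction energy of -44.6 kcal/mol between the separate, relaxed molecules of the two sides, in electronic energy at ωB97X-D/def2-TZVP//B3LYP-D3(BJ)/def2-SVP in the gas phase. The shift completes the answer: from B3LYP-D3(BJ)/def2-SVP to ωB97X-D/def2-TZVP//B3LYP-D3(BJ)/def2-SVP the barrier, counted from the separated molecules, rises by 11.0 kcal/mol; both barriers are in electronic energy in the gas phase.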